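The groups on the reacting atoms can be read straight off the drawing: `C[C:2]1=[C:8](C)[C@@H:6](c2cccnc2)[C:4]1=O>>C[C:2](/[C:8](C)=[CH:6]/c1cccnc1)=[C:4]=O`. The step drawn here, read from left to right, is an electrocyclic ring opening of a cyclobutenone to a vinylketene.

One molecule stands on each side of the arrow, and the two are isomers. The ring of the cyclobutenone has four carbon atoms, C2, C8, C6 and C4, joined in that order, with C4 bonded back to C2. C2 and C8 are the two ends of the ring double bond, and each of them bears a methyl group. C4 is the carbonyl carbon: it carries the oxygen and has no other substituent, and its two ring neighbours are C2 and C6. C6 is the one saturated carbon of the ring. It bears a single hydrogen and a pyridine ring, attached through a ring carbon that lies two bonds from the pyridine nitrogen, and the drawing marks C6 as a stereocentre.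

The changes all lie in the four-carbon skeleton. The two methyl groups, the hydrogen on C6, the pyridine ring and the carbon-oxygen double bond are drawn the same on both sides of the arrow.

The C4-C6 bond breaks, and this opens the ring. The C4-C2 bond rises to a double bond. The C8-C6 bond rises to a double bond. The C2-C8 bond drops to a single bond. No bond forms between two atoms that were unconnected in the cyclobutenone.

What is new in `C[C:2](=[C:4]=O)/[C:8](C)=[CH:6]/c1cccnc1` is an open chain with two units in it. One is the ketene, where C4 bears the oxygen and a double bond to C2, and C2 keeps its methyl group. The other is the alkene, where C8 bears the other methyl group and C6 bears its hydrogen and the pyridine ring.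

In this class one molecule passes through the saddle point; level, geometries and harmonic frequencies: B3LYP-D3(BJ)/def2-SVP; an ideal gas, 298.15 K, 1 atm; barriers count from the minimum at the reactant end of the path. Added here are the changes in zero-point energy and thermal enthalpy and the entropy term, which is minus the temperature times the change in entropy. A correction of -1.4 kcal/mol leads from 22.7 kcal/mol in electronic energy to 21.3 kcal/mol in free energy. In the 96 reactions counted for this class the median correction is -1.4 kcal/mol, four in five from -2.0 kcal/mol to -1.0 kcal/mol; here it lies inside that range. Taking 1.4 kcal/mol off the electronic barrier of each of these reactions gave the one in free energy to within 0.6 kcal/mol in at least four cases in five: the margin to keep. 22.7 kcal/mol less 1.4 kcal/mol leaves 21.3 kcal/mol; computed: 21.3 kcal/mol; the gap, 0.0 kcal/mol, lies inside the margin.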